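In `C[C:3](=[CH2:5])[N-:1][N+:4]#[C:9]C` a methyl group sits on C3 and another on C9, and C5 is a methylene end joined to C3 by a double bond. C3 is also bonded to N1, which carries a formal negative charge, and N1 is bonded to N4, which carries a formal positive charge and is triple-bonded to C9. C5 and C9 are thus the two ends of an open chain of five atoms. The reaction as drawn is `C[C:3](=[CH2:5])[N-:1][N+:4]#[C:9]C>>C[C:3]1=[N:1][N:4]=[C:9](C)[CH2:5]1`. As drawn, from left to right, this step is a 1,5-electrocyclisation of an N-vinyl nitrile imine. C9-C5 is the new bond, and it closes a ring. N1-C3 rises to a double bond, C3-C5 drops to a single bond, and C9-N4 passes from a triple to a double bond as drawn. The product `CC1=NN=C(C)C1` is a five-membered ring, and both formal charges are gone.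

The saddle point and the minima on both sides were optimised at B3LYP-D3(BJ)/def2-SVP, and every other level here is a single point on those geometries. How high is the barrier at each level? What reaction energy stands beside it? And how far does each single point lie from the level of the geometry? What follows is electronic energy at B3LYP-D3(BJ)/def2-SVP in the gas phase wherever nothing else is named, with each barrier counted from the reactant at its lowest located minimum. The step has a barrier of 17.7 kcal/mol in electronic energy above the reactant at its lowest located minimum at B3LYP-D3(BJ)/def2-SVP in the gas phase. The first single point gives a barrier of 17.2 kcal/mol in electronic energy above the reactant at its lowest located minimum at M06-2X/6-31G(d)//B3LYP-D3(BJ)/def2-SVP in the gas phase. Next comes a barrier of 18.0 kcal/mol in electronic energy above the reactant at its lowest located minimum at ωB97X-D/def2-SVP//B3LYP-D3(BJ)/def2-SVP in the gas phase. Keeping the name of that level and changing its basis set, the calculation arrives at a barrier of 16.9 kcal/mol in electronic energy above the reactant at its lowest located minimum at ωB97X-D/def2-TZVP//B3LYP-D3(BJ)/def2-SVP in the gas phase. The series closes with a barrier of 14.6 kcal/mol in electronic energy above the reactant at its lowest located minimum at ωB97M-V/def2-TZVP//B3LYP-D3(BJ)/def2-SVP in the gas phase.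

Now the reaction energies, level by level in that order. The level of the geometry has a reaction energy in electronic energy between the separate, relaxed molecules of the two sides at B3LYP-D3(BJ)/def2-SVP in the gas phase that comes to -39.9 kcal/mol. The first single point yields a reaction energy in electronic energy between the separate, relaxed molecules of the two sides at M06-2X/6-31G(d)//B3LYP-D3(BJ)/def2-SVP in the gas phase that comes to -49.3 kcal/mol. The next two entries are a reaction energy in electronic energy between the separate, relaxed molecules of the two sides at ωB97X-D/def2-SVP//B3LYP-D3(BJ)/def2-SVP in the gas phase that comes to -47.1 kcal/mol and a reaction energy in electronic energy between the separate, relaxed molecules of the two sides at ωB97X-D/def2-TZVP//B3LYP-D3(BJ)/def2-SVP in the gas phase that comes to -47.9 kcal/mol. The series ends with a reaction energy in electronic energy between the separate, relaxed molecules of the two sides at ωB97M-V/def2-TZVP//B3LYP-D3(BJ)/def2-SVP in the gas phase that comes to -50.8 kcal/mol.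

The shifts of the barrier remain, again in the order of the levels above. For the first single point, set against B3LYP-D3(BJ)/def2-SVP, M06-2X/6-31G(d)//B3LYP-D3(BJ)/def2-SVP moves the barrier, counted from the reactant at its lowest located minimum, by 0.5 kcal/mol, which counts as about the same, both in electronic energy in the gas phase. For the second, set against B3LYP-D3(BJ)/def2-SVP, ωB97X-D/def2-SVP//B3LYP-D3(BJ)/def2-SVP moves the barrier, counted from the reactant at its lowest located minimum, by 0.3 kcal/mol, which counts as about the same, both in electronic energy in the gas phase. For the third, set against B3LYP-D3(BJ)/def2-SVP, ωB97X-D/def2-TZVP//B3LYP-D3(BJ)/def2-SVP moves the barrier, counted from the reactant at its lowest located minimum, by 0.8 kcal/mol, which counts as about the same, both in electronic energy in the gas phase. For the fourth, set against B3LYP-D3(BJ)/def2-SVP, ωB97M-V/def2-TZVP//B3LYP-D3(BJ)/def2-SVP lowers the barrier, counted from the reactant at its lowest located minimum, by 3.1 kcal/mol, both in electronic energy in the gas phase.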